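Question: for the ring closure `C/[CH:3]=[CH:6]\[N:1]=[NH+:2]/[C-:7](C)C>>C[CH:3]1[CH:6]=[N:1][NH:2][C:7]1(C)C`, how high is the barrier, and how does the number depend on the level at which the energy is evaluated?

Answer. Start from the structures as drawn. In `C/[CH:3]=[CH:6]\[N:1]=[NH+:2]/[C-:7](C)C` the carbon C7 carries a formal negative charge and two methyl groups, and it is bonded to N2, which carries a hydrogen and a formal positive charge. N2 is doubly bonded to N1, N1 is singly bonded to C6, and C6 is doubly bonded to C3, which bears one methyl group and one hydrogen. The chain C7, N2, N1, C6, C3 has its two carbon ends unconnected. In the product `C[CH:3]1[CH:6]=[N:1][NH:2][C:7]1(C)C` these ends are joined, so a five-membered ring results. The bond C7-C3 forms. The bond C3-C6 drops to a single bond. The bond C6-N1 rises to a double bond. The bond N1-N2 drops to a single bond. Both formal charges are gone in the product, and N2 keeps its hydrogen.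

The saddle point and the minima on both sides of it were optimised at B3LYP-D3(BJ)/def2-SVP; each other level enters as a single point on those structures. What does the change to B3LYP/def2-SVP do to the barrier? What does the change to ωB97M-V/def2-TZVP do? Before any energy, the convention: the level is B3LYP-D3(BJ)/def2-SVP in the gas phase and the energies are given in electronic energy, unless something else is named; a barrier is counted from the minimum at the reactant end of the path.

The shifts come before the barriers themselves. For the level that carries the same basis set, going from B3LYP-D3(BJ)/def2-SVP to B3LYP/def2-SVP//B3LYP-D3(BJ)/def2-SVP, in electronic energy in the gas phase, moves the barrier, counted from the minimum at the reactant end of the path, by 0.7 kcal/mol, which counts as about the same. For the remaining level, going from B3LYP-D3(BJ)/def2-SVP to ωB97M-V/def2-TZVP//B3LYP-D3(BJ)/def2-SVP, in electronic energy in the gas phase, raises the barrier, counted from the minimum at the reactant end of the path, by 2.1 kcal/mol.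

Now the barriers, in the same order of levels. At the geometry's own level the closure of the ring has a 30.0 kcal/mol barrier in electronic energy above the minimum at the reactant end of the path at B3LYP-D3(BJ)/def2-SVP in the gas phase. The next set of single points yields a 29.3 kcal/mol barrier in electronic energy above the minimum at the reactant end of the path at B3LYP/def2-SVP//B3LYP-D3(BJ)/def2-SVP in the gas phase. The last set of single points yields a 32.1 kcal/mol barrier in electronic energy above the minimum at the reactant end of the path at ωB97M-V/def2-TZVP//B3LYP-D3(BJ)/def2-SVP in the gas phase.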